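Start with what hangs on the atoms that will react. In `C[N-:9][N+:5]#[C:7]C(F)(F)F` a chain of three atoms runs from N9 through N5 to C7: N9 carries a methyl group and a formal negative charge, N5 carries a formal positive charge, and C7 carries a trifluoromethyl group. In `C/[CH:8]=[CH:4]/C=O` the carbon-carbon double bond has a methyl group on C8 and an aldehyde group on C4. The product as drawn is `C[N:9]1[N:5]=[C:7](C(F)(F)F)[C@@H:8](C)[C@@H:4]1C=O`.

Read the two ends of the chain against the two ends of the double bond and the pairing is plain: C7 goes to C8, and N9 goes to C4. So C7-C8 forms and N9-C4 forms in the same step, and C8-C4 drops to a single bond. What you get is a five-membered ring with two nitrogens side by side. N5 picks up no new partner and ends up in the ring between N9 and C7, with a carbon-nitrogen double bond running to C7. The formal charges of the chain are gone from the drawing. The trifluoromethyl group and the methyl group now stand on neighbouring ring carbons, C7 and C8, and the aldehyde group on C4 stands next to N9, which keeps its own methyl group. C8 and C4 each keep one hydrogen and become stereocentres, and the product is drawn with a set configuration at both. Nothing changes at the methyl groups, the three fluorines or the aldehyde group: all of them are drawn the same on both sides.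

What remains is the energy it takes to bring these two partners through this step.

Energies are electronic, at B3LYP-D3(BJ)/def2-SVP; the barrier is counted from the complex of the two partners; each number in a solvent rests on single points at the gas-phase geometries and is set against the gas phase; 0.5 kcal/mol or less counts as about the same. For the two partners joining at C7-C8 and N9-C4, the calculation gives a barrier of 7.3 kcal/mol in the gas phase. In the conductor-like model acetonitrile lowers the barrier by 0.5 kcal/mol and toluene lowers it by 0.3 kcal/mol: both count as about the same as in the gas phase. In SMD acetonitrile lowers the barrier by 0.3 kcal/mol and toluene lowers it by 0.3 kcal/mol: both count as about the same as in the gas phase. For each solvent the two continuum models, the conductor-like one and SMD, give barriers within 0.5 kcal/mol of each other. By charge is meant the IAO charge. The labelled atoms are N9 and C7 at the ends of the chain, N5 in its middle, and C8 and C4 of the double bond as drawn; at them C7-C8 and N9-C4 form and C8-C4 drops to a single bond. Signs aside, the labelled atoms bear 0.17 e less charge at the transition state than at the reactant end of the path. In every 100 steps computed alike whose labelled atoms bear over 0.10 e less charge, signs aside, at the transition state, acetonitrile in the conductor-like model lowers the barrier in 31, raises it in 32 and leaves it about the same in 37: this step belongs to the 37 with about the same barrier; in SMD acetonitrile leaves this step's barrier about the same.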